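A: Begin with what sits next to the nickel in this step: `[Ni:6](<-[P:4](C1CCCCC1)(C1CCCCC1)C1CCCCC1)([Br:3])[CH2:2][CH2:5]c1ccc(/C=C(/C(=O)NCc2ccc(OC)cc2)C#N)o1>>[NiH:6]<-1([Br:3])(<-[P:4](C2CCCCC2)(C2CCCCC2)C2CCCCC2)<-[CH2:2]=[CH:5]1c1ccc(o1)/C=C(\C#N)C(=O)NCc1ccc(cc1)OC`

B: The ligands on Ni6 at the start include tricyclohexylphosphine and bromide. The remaining group on Ni6 is an alkyl chain: C2 is bonded to the metal, and C5, bonded to C2, carries H5 and a furan ring. Further out, the furan ring bears an alkene with a nitrile and an amide, and the amide nitrogen carries a methoxybenzyl group.

A: Both energies and geometries stem from a neural network potential, OrbMol v2.

B: What kind of step does the drawing hold?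

A: The step is the loss of a beta hydrogen from a nickel alkyl to the metal.

B: Which atoms take part, then, and what becomes of the chain?

A: As the drawing has it, Ni6-H5 forms while C5-H5 breaks; C5 joins Ni6 as part of the bound alkene. C2 stays bonded to C5 at both ends of the step, and the furan ring stays on C5. This is one step of the cycle, from a complex taken as already formed.

B: What does the drawing leave open? Is H5 already in touch with the metal at the start?

A: At the start H5 and C5 are held by Ni6 in an agostic contact, which the drawing leaves out.

B: And how are the groups arranged around Ni6, and in which spin state?

A: At the start C2 stands across Ni6 from P4, at the end the former H5 from Br3; rearranged forms were not examined. The complex was taken as a singlet throughout.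

B: How far along the path is H5 at the start, and how does it travel?

A: In the reactant form Ni6-H5 is 1.62 Å, at the transition state 1.45 Å, in the product form 1.44 Å. C5-H5 is 1.22 Å in the reactant form, and in the reactant form Ni6-C5 stands at 2.12 Å. No length is given for C5-H5 at the transition state, where the method is less certain.

B: Does the chain turn into the alkene at the same pace?

A: At the saddle point C2-C5 reads 1.40 Å; it is 1.48 Å in the reactant form and 1.36 Å in the product form. In the reactant form Ni6-C2 is 1.88 Å, at the transition state 2.00 Å.

B: And the phosphine and the bromide, do they follow along?

A: Ni6-P4 is 2.27 Å in the reactant form, 2.20 Å in the transition state and 2.15 Å in the product form. Ni6-Br3 measures 2.35 Å in the transition state, against 2.30 Å in the reactant form and 2.39 Å in the product form.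

B: Which energies go with these shapes?

A: OrbMol v2 was fitted to ωB97M-V/def2-TZVPD; a small network taught at that level on like steps corrected the electronic energies.

B: And where is zero on the scale?

A: Gas-phase electronic energy is meant, counted from the starting minimum. The step has a barrier that comes to 2.5 kcal/mol. A single initial conformer lies behind the barrier.

B: How do the two ends of the step compare?

A: End minus start comes to -0.6 kcal/mol, and the two count as level.

B: How firmly can we read so shallow a barrier?

A: In one direction, forward or back, the barrier is near the error of the method. Zero-point energy is left out of the electronic energies, and a hydrogen moves in this step.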